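Notes to self: what "the barrier" means for one saddle point. Start from the drawing: `C[Si](C)(C)[N:4]=[N+:7]=[N-:1].C/[CH:8]=[CH:3]\C=O>>C[Si](C)(C)[N:4]1[N:7]=[N:1][C@@H:8](C)[C@H:3]1C=O`. N4 carries the trimethylsilyl group and sits at one end of the azide chain N4, N7, N1; the other end, N1, carries no group. On the alkene, C3 carries the formyl group and C8 carries a methyl group. The new bonds are N4-C3 and N1-C8, so two bonds form and a ring of five atoms closes through N4, N7, N1, C8 and C3. C3-C8 drops to a single bond, and so does N4-N7.

The step drawn here, read from left to right, is a 1,3-dipolar cycloaddition of an azide to an alkene.

How high is the saddle point on this path? What does that height become as I go through the kinds of energy, from the bare electronic energy to the standard state? And where does the step end up?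

At the transition state the reacting atoms form a ring of five atoms, and the arrangement is s-trans: the carbonyl group on C3 has its oxygen on the side of its bond to C3 away from the double bond C3-C8.

The level is ωB97M-V/def2-TZVP//B3LYP-D3(BJ)/def2-SVP in the gas phase, the energies are given in electronic energy and a barrier is counted from the separated molecules, unless something else is named.

For the bare electronic energy, the calculation gives a barrier of 20.2 kcal/mol in electronic energy above the separated molecules at ωB97M-V/def2-TZVP//B3LYP-D3(BJ)/def2-SVP in the gas phase. Zero-point energy comes in next, and the same saddle point carries a barrier of 21.4 kcal/mol in electronic energy with zero-point energy above the separated molecules at ωB97M-V/def2-TZVP//B3LYP-D3(BJ)/def2-SVP in the gas phase. Written as a shift, going from electronic energy to electronic energy with zero-point energy at B3LYP-D3(BJ)/def2-SVP in the gas phase raises the barrier, counted from the separated molecules, by 1.2 kcal/mol.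

Enthalpy is the next kind, and the computed value is a barrier of 20.7 kcal/mol in enthalpy above the separated molecules at ωB97M-V/def2-TZVP//B3LYP-D3(BJ)/def2-SVP in the gas phase. As a shift, going from electronic energy to enthalpy at B3LYP-D3(BJ)/def2-SVP in the gas phase moves the barrier, counted from the separated molecules, by 0.5 kcal/mol: the two values count as about the same.

The free energy of activation is the difference in Gibbs free energy between the transition state and the separated reactants in their standard state, the quantity that enters transition state theory for the rate constant.

For this saddle point the calculation has a barrier of 35.2 kcal/mol in free energy (harmonic, 1 atm) above the separated molecules at ωB97M-V/def2-TZVP//B3LYP-D3(BJ)/def2-SVP in the gas phase. As a shift, going from electronic energy to free energy (harmonic, 1 atm) at B3LYP-D3(BJ)/def2-SVP in the gas phase raises the barrier, counted from the separated molecules, by 15.0 kcal/mol.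

Now the treatment of low modes, with the standard state kept: the computed value is a barrier of 35.6 kcal/mol in free energy (low modes after Grimme, 1 atm) above the separated molecules at ωB97M-V/def2-TZVP//B3LYP-D3(BJ)/def2-SVP in the gas phase.

Then the standard state, with the harmonic treatment back in place: the saddle point has a barrier of 33.3 kcal/mol in free energy (harmonic, 1 M) above the separated molecules at ωB97M-V/def2-TZVP//B3LYP-D3(BJ)/def2-SVP in the gas phase. With both the low-mode treatment and that standard state, the saddle point has a barrier of 33.7 kcal/mol in free energy (low modes after Grimme, 1 M) above the separated molecules at ωB97M-V/def2-TZVP//B3LYP-D3(BJ)/def2-SVP in the gas phase.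

Now for where the step leads, to the ring drawn on the right. The path has a reaction energy of -7.5 kcal/mol in electronic energy between the minima at the two ends of the path at B3LYP-D3(BJ)/def2-SVP in the gas phase. The step has a reaction energy of -14.7 kcal/mol in electronic energy between the minima at the two ends of the path at ωB97M-V/def2-TZVP//B3LYP-D3(BJ)/def2-SVP in the gas phase.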